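Which groups sit on the reacting atoms? The drawing has to answer that first: `C/[CH:2]=[CH:5]/[CH:9]=[CH2:3].O=C[C:6]#[C:8]c1ccccc1>>C[C@H:2]1[CH:5]=[CH:9][CH2:3][C:6](C=O)=[C:8]1c1ccccc1`. C2 carries a methyl group and C3 is a bare methylene end, while C5 and C9 between them bear only hydrogen. On the other partner, C6 carries the aldehyde group and C8 carries the phenyl ring. Two bonds form, C3-C6 and C2-C8, and the product holds a six-membered ring of C2, C5, C9, C3, C6 and C8. The drawing also moves the double bonds: C9-C5 rises to a double bond, while C3-C9 and C5-C2 drop to single bonds. C6-C8, triple as drawn, stands double in the product.

The step drawn here, read from left to right, is a Diels-Alder reaction with an alkyne as the dienophile.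

Turning an acyl group about its bond to the alkyne carbon can give more than one saddle point, and only one of them is given here, so its barrier is not shown to be the lowest; a check of eight reactions of amide, aldehyde, trifluoromethyl ketone and diester alkynes (b3lyp-d3bj with def2-svp, up to five starts each) found two to four, the two lowest about the same in height on six, close on two.

How high should the climb be? From the structures alone the forecaster reasoned that the methyl group would make the diene a better donor and that the aldehyde group would leave C6 and C8 electron poor. The forecaster judged this pairing favourable. It reasoned that an alkyne would be a somewhat poorer dienophile than a comparably activated alkene, since the triple bond would be more rigid. It thought the phenyl group on C8 would add conjugative stabilization to the alkyne, but that it would also stand close to the methyl-bearing end.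

And where should the step end? The forecaster reasoned that two pi bonds would be traded for two new single bonds and that relief of the triple bond would release much energy. It expected the lost diene conjugation and the methyl and phenyl groups on adjacent ring carbons to temper this only slightly.

Any number needs its terms first: the setting, unless another is named: electronic energy, ωB97M-V/def2-TZVP//B3LYP-D3(BJ)/def2-SVP, the gas phase, with a barrier measured from the separated molecules. The reacting atoms at the transition state form a ring of six atoms. How high does that saddle point stand? The calculation places it at a 19.8 kcal/mol barrier in electronic energy above the separated molecules at ωB97M-V/def2-TZVP//B3LYP-D3(BJ)/def2-SVP in the gas phase. The blind forecast of 24.0 kcal/mol for the barrier in electronic energy above the separated molecules at ωB97M-V/def2-TZVP//B3LYP-D3(BJ)/def2-SVP in the gas phase came out 4.2 kcal/mol too high.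

Does that height depend on the method? Level after level on the same structures (the saddle point and the minima on both sides, from B3LYP-D3(BJ)/def2-SVP), the barrier in electronic energy above the separated molecules in the gas phase reads 12.0 kcal/mol at B3LYP-D3(BJ)/def2-SVP, 15.9 kcal/mol at B3LYP-D3(BJ)/def2-TZVP, 16.0 kcal/mol at M06-2X/6-31G(d), 18.7 kcal/mol at ωB97X-D/6-311+G(d,p) and 19.8 kcal/mol at ωB97M-V/def2-TZVP. How far does each level stand from the one that made the geometries? To begin with, set against B3LYP-D3(BJ)/def2-SVP, B3LYP-D3(BJ)/def2-TZVP//B3LYP-D3(BJ)/def2-SVP raises the barrier, counted from the separated molecules, by 3.9 kcal/mol; both barriers are in electronic energy in the gas phase. Next, set against B3LYP-D3(BJ)/def2-SVP, M06-2X/6-31G(d)//B3LYP-D3(BJ)/def2-SVP raises the barrier, counted from the separated molecules, by 4.0 kcal/mol; both barriers are in electronic energy in the gas phase. Then, set against B3LYP-D3(BJ)/def2-SVP, ωB97X-D/6-311+G(d,p)//B3LYP-D3(BJ)/def2-SVP raises the barrier, counted from the separated molecules, by 6.7 kcal/mol; both barriers are in electronic energy in the gas phase.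

What remains to be known is where the step leads. This step has a reaction energy that comes to -60.1 kcal/mol in electronic energy between the minima at the two ends of the path at B3LYP-D3(BJ)/def2-SVP in the gas phase. The calculation reaches a reaction energy that comes to -61.9 kcal/mol in electronic energy between the minima at the two ends of the path at ωB97M-V/def2-TZVP//B3LYP-D3(BJ)/def2-SVP in the gas phase. It also finds a reaction energy that comes to -64.1 kcal/mol in electronic energy between the separate, relaxed molecules of the two sides at ωB97M-V/def2-TZVP//B3LYP-D3(BJ)/def2-SVP in the gas phase. The blind forecast of -48.0 kcal/mol for the reaction energy in electronic energy between the separate, relaxed molecules of the two sides at ωB97M-V/def2-TZVP//B3LYP-D3(BJ)/def2-SVP in the gas phase came out 16.1 kcal/mol too high.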